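In `[CH2:9]=[N+:1]=[N-:8].c1coc([C:2]#[CH:3])n1>>c1coc([C:2]2=[CH:3][CH2:9][N:1]=[N:8]2)n1` two bonds have to be made: C9-C3 joins the carbon end of the diazo group to the hydrogen-bearing alkyne carbon, and N8-C2 joins the terminal nitrogen to the alkyne carbon that carries the oxazole ring; no bond is drawn as breaking. One reactant is diazomethane. Its C9 bears two hydrogens and is double-bonded to N1, which has the formal positive charge, and N1 is double-bonded to the terminal atom N8, which has the formal negative charge. The other reactant is a terminal alkyne on an oxazole ring. Its C3 bears one hydrogen, and its C2 is attached to the ring carbon that stands between the ring oxygen and the ring nitrogen. In the reaction, C9-N1 drops to a single bond and C3-C2 drops to a double bond. The product contains a new ring of five atoms, made up of C2, C3, C9, N1 and N8. In it C9 is a ring methylene, C3 bears one hydrogen, C2 bears the oxazole ring, and N1 and N8 have no formal charge. 48 reactions that we have computed ourselves make up a card (a summary in numbers, counted over reactions of one class) of this reaction's class: each is, as drawn, a 1,3-dipolar cycloaddition of a diazo compound to an alkyne; these reactions all pair a diazo compound with a terminal alkyne; the card takes, of each reaction, the path that bonds the substituted carbon of the alkyne to the nitrogen end of the dipole. Among the card's reactions the group on the diazo carbon and the group on the triple bond change; that is all in which they differ as drawn. Electronic energies throughout, at ωB97M-V/def2-TZVP//B3LYP-D3(BJ)/def2-SVP in the gas phase; barriers are measured from the separated molecules. The card's median barrier is 15.1 kcal/mol, and eight of ten of its barriers lie between 11.1 kcal/mol and 18.4 kcal/mol. Estimating each member by the median of all the others gives a mean absolute error of 2.2 kcal/mol, and 44% of the members come out within two kcal/mol. For this reaction, left out of the count, the card says 15.2 kcal/mol. The barrier that the calculation finds for this reaction is 14.3 kcal/mol. Of the card's barriers eight in ten fill a range, and this one lies inside it. The estimate stands 0.9 kcal/mol too high, which is smaller than the 2.2 kcal/mol that the card errs by on the mean. At the saddle point, C9-C3 spans 2.15 Å to 2.25 Å over the card's middle eight tenths, is estimated at 2.21 Å and calculated at 2.15 Å; N8-C2 spans 2.30 Å to 2.54 Å over the card's middle eight tenths, is estimated at 2.38 Å and calculated at 2.54 Å.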